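Notes to self, one group changed. Start from the drawing: `CO[c:5]1o[cH:1][cH:4][cH:6]1.c1coc(C[CH:7]=[O:3])c1>>CO[C@@:5]12O[C@@H:1]([CH:4]=[CH:6]1)[C@@H:7](Cc1ccco1)[O:3]2`. The methoxy group sits on C5 of the furan `CO[c:5]1[cH:6][cH:4][cH:1]o1`, and C1 is the ring carbon on the other side of the ring oxygen. Two bonds form, C1-C7 and C5-O3. C7-O3 drops to a single bond, while C4-C6 rises to a double bond and C1-C4 and C6-C5 drop to single bonds. The methoxyfuran stays the same in both members. The aldehyde is `[O:3]=[CH:7]Cc1ccco1` in the 2-furyl member and `[O:3]=[CH:7]CF` in the fluoro member. In one, the methylene carbon attached to C7 carries a 2-furyl ring; in the other, that carbon carries a fluorine. So the change sits next to an atom that gains a bond.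

The forecaster reasoned that fluorine would polarise the carbonyl and make C7 a better target for the incoming C1. It expected the fluoromethyl group to be compact enough to approach the furan easily. It reasoned that the furyl ring would pull on the carbonyl only weakly through the extra saturated carbon. It thought that the second ring might gain some attraction to the diene, but it judged that gain to be outweighed by the pull of fluorine. The forecaster concluded that the fluoro member would have the lower barrier, and it guessed a definite size for the gap.

Unless something else is named, an energy here is an electronic energy at ωB97M-V/def2-TZVP on geometries from B3LYP-D3(BJ)/def2-SVP in the gas phase and a barrier is counted from the separated molecules. On the order of the two members, the blind forecast that the fluoro member would have the lower barrier holds: the barrier in electronic energy above the separated molecules at ωB97M-V/def2-TZVP//B3LYP-D3(BJ)/def2-SVP in the gas phase for the 2-furyl member, 12.0 kcal/mol, is higher than that for the fluoro member, 10.9 kcal/mol. Side by side, the barrier in electronic energy above the separated molecules at ωB97M-V/def2-TZVP//B3LYP-D3(BJ)/def2-SVP in the gas phase of the fluoro member lies 1.1 kcal/mol below that of the 2-furyl member. The blind forecast of 2.0 kcal/mol for the gap by which the fluoro member would lie below the other, both barriers taken in electronic energy above the separated molecules at ωB97M-V/def2-TZVP//B3LYP-D3(BJ)/def2-SVP in the gas phase, came out 0.9 kcal/mol too large, which counts as a hit.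

Now the transition states. The charges are IAO charges and the bond orders are of Wiberg's kind, in the IAO basis, at B3LYP-D3(BJ)/def2-SVP. The 2-furyl member has an endo transition state with the reacting atoms in a ring of six atoms, and the fluoro member has an endo transition state with its reacting atoms in a ring of six atoms. The changed group stands next to C7. The bond to ask about then is C1-C7, and subsequently C5-O3, the other new bond. The two members are about the same in the C1-C7 distance, the C5-O3 distance, the charge on C1, the charge on C5 and the charge on O3, all at the transition state. C1-C7 is further along than C5-O3 at the transition state of the 2-furyl member, and at the transition state of the fluoro member, C1-C7 is further along than C5-O3.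

C7 gets its own look. The calculation has C7 with a charge of 0.15 e at the transition state of the 2-furyl member, set beside C7 with a charge of 0.13 e at the transition state of the fluoro member. Along the path, the transition state is central in both members. At the product end, the reaction energy in electronic energy between the separate, relaxed molecules of the two sides at ωB97M-V/def2-TZVP//B3LYP-D3(BJ)/def2-SVP in the gas phase for the 2-furyl member, -8.5 kcal/mol, and that for the fluoro member, -8.4 kcal/mol, are about the same.

Back to the barriers for a last look. The barrier in electronic energy above the separated molecules at B3LYP-D3(BJ)/def2-SVP in the gas phase for the 2-furyl member, 9.9 kcal/mol, is higher than that for the fluoro member, 8.0 kcal/mol.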